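`C[C:7]#[N+:4][CH2-:5].CCO[C:1]#[CH:9]>>CCO[C:1]1=[CH:9][C:7](C)=[N:4][CH2:5]1`

`C[C:7]#[N+:4][CH2-:5].O=[N+]([O-])c1ccc([C:1]#[CH:9])cc1>>C[C:7]1=[N:4][CH2:5][C:1](c2ccc([N+](=O)[O-])cc2)=[CH:9]1`

The two reactions shown share their class: either one, taken from left to right as drawn, is a 1,3-dipolar cycloaddition of a nitrile ylide to an alkyne.

The single change between the two structures is the group on C1: the ethoxy member carries an ethoxy group there, the 4-nitrophenyl member a 4-nitrophenyl group. The left-hand side of each reaction holds two molecules. One is the nitrile ylide, the same in both members: C7 bears a methyl group and is triple-bonded to N4, which is bonded to the methylene carbon C5; N4 carries a positive formal charge and C5 a negative one. The other is a terminal alkyne with the triple bond C9-C1, in which C9 bears hydrogen and C1 the varied group. The right-hand side of each reaction is a single molecule with a five-membered ring. Two bonds stand there that the left-hand side has not: C7-C9 and C5-C1, in both members. C9-C1 drops to a double bond, the triple bond of the ylide appears as a double bond in the ring, and the formal charges on N4 and C5 are gone. In the ethoxy member the oxygen of the group is bonded directly to C1, and in the 4-nitrophenyl member a carbon of the benzene ring is; on both sides of each reaction the group sits on this atom, whose bonds change. The nitro group stands at the benzene ring position opposite that carbon, away from the atoms whose bonds change.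

Two reaction energies within 1.0 kcal/mol of each other are too close to call; otherwise the more negative one is named as the lower; for both members the reaction energy is taken between the separate, relaxed molecules of the two sides, right-hand side less left-hand side; what is compared throughout is the electronic reaction energy at B3LYP-D3(BJ)/def2-SVP; in the solvent model no structure is relaxed again: reactants and products stand as optimised in the gas phase. In the gas phase, -104.1 kcal/mol is computed as the reaction energy of the ethoxy member, -95.0 kcal/mol as that of the 4-nitrophenyl member: the ethoxy member is lower in reaction energy by 9.1 kcal/mol. For the reaction energy in a conductor-like polarizable continuum model of toluene the calculation returns -103.7 kcal/mol for the ethoxy member and -95.1 kcal/mol for the 4-nitrophenyl member; the ethoxy member's reaction energy is the lower of the two, by 8.6 kcal/mol. The difference, the 4-nitrophenyl member's reaction energy less the ethoxy member's, is itself a reaction energy: that of a formal exchange, the 4-nitrophenyl member's reaction run forwards and the ethoxy member's run backwards. Between the gas phase and the conductor-like model of toluene the shifts in reaction energy are +0.4 kcal/mol for the ethoxy member, -0.1 kcal/mol for the 4-nitrophenyl member; with its sign, the difference is +9.1 kcal/mol before and +8.6 kcal/mol after the change, 0.5 kcal/mol apart. Within the class (330 counted pairs from 305 reactions), the median shift of a reaction energy is 0.6 kcal/mol in size, the median change of a difference 0.2 kcal/mol; eight in ten differences change by 0.3 kcal/mol or less; a lower member can be named in the gas phase in 193 pairs: in the conductor-like model of toluene the same member is lower in 183, the other in none, and the call is too close in 10; this pair is one of the pairs counted for the class. In the case of one more pair from this class, no correction is applied: the difference in the gas phase is taken over in the conductor-like model of toluene, and eight times out of ten that misses by 0.3 kcal/mol or less; of the 193 ranked pairs the ranking survives in 183; for a single reaction energy the median shift is 0.6 kcal/mol: at least twice a difference's 0.2 kcal/mol; the counts compare one setting with the other and give no verdict on the continuum model. This pair: a change of 0.5 kcal/mol in the difference, outside the 0.3 kcal/mol that covers eight pairs in ten; and the ethoxy member keeps the lower reaction energy from the gas phase to the conductor-like model of toluene.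

How often such an estimate holds was counted on some computed cases of the class; for further cases it may hold less often.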